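`FC(F)(F)[C:8]([CH:5]=[CH2:1])=[CH2:7].CN1C(=O)[CH:2]=[CH:3]C1=O`

Two carbon-carbon bonds have to be made here: C1-C2 forms, and C7-C3 forms. The other changes can be read off the drawn structures. In the diene `[CH2:1]=[CH:5][C:8](=[CH2:7])C(F)(F)F`, C1-C5 drops to a single bond and C8-C7 drops to a single bond, while C5-C8 between them rises to a double bond. In the maleimide partner `CN1C(=O)[CH:2]=[CH:3]C1=O`, C2-C3 drops to a single bond. The trifluoromethyl group stands on C8, one of the two inner carbons of the diene, and it stays there in the product `CN1C(=O)[C@H]2CC(C(F)(F)F)=CC[C@H]2C1=O`. With labels, the whole step is `FC(F)(F)[C:8]([CH:5]=[CH2:1])=[CH2:7].CN1C(=O)[CH:2]=[CH:3]C1=O>>CN1C(=O)[C@@H:2]2[CH2:1][CH:5]=[C:8](C(F)(F)F)[CH2:7][C@@H:3]2C1=O`.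

At the saddle point the reacting atoms C1, C2, C3, C7, C8 and C5 close a ring of six atoms, and the located approach is the exo one.

For somebody planning this cycloaddition, the plain question is how high the hill is. A second question comes right with it: how far does the answer depend on the method that is asked, when the geometries are left untouched?

A number means something only once its terms are fixed, and what follows is electronic energy at ωB97M-V/def2-TZVP on geometries from B3LYP-D3(BJ)/def2-SVP in the gas phase wherever nothing else is named, with each barrier counted from the separated molecules. On those terms the calculation finds a barrier of 13.9 kcal/mol in electronic energy above the separated molecules at ωB97M-V/def2-TZVP//B3LYP-D3(BJ)/def2-SVP in the gas phase.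

Now the same structures are handed to the other methods. Side by side, on the geometries optimised at B3LYP-D3(BJ)/def2-SVP, the saddle point's and those of the minima on both sides, the barrier in electronic energy above the separated molecules in the gas phase comes to 7.1 kcal/mol at B3LYP-D3(BJ)/def2-SVP, 5.7 kcal/mol at PBE0-D3(BJ)/def2-SVP, 14.6 kcal/mol at ωB97X-D/def2-TZVP and 13.9 kcal/mol at ωB97M-V/def2-TZVP.

What does each change of method do against the method that supplied the geometries? For one of them, set against B3LYP-D3(BJ)/def2-SVP, PBE0-D3(BJ)/def2-SVP//B3LYP-D3(BJ)/def2-SVP lowers the barrier, counted from the separated molecules, by 1.5 kcal/mol, both in electronic energy in the gas phase. For the other, set against B3LYP-D3(BJ)/def2-SVP, ωB97X-D/def2-TZVP//B3LYP-D3(BJ)/def2-SVP raises the barrier, counted from the separated molecules, by 7.5 kcal/mol, both in electronic energy in the gas phase.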